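The reaction as drawn, `[CH2:5]=[N+:4]=[N-:3].CC(C)[C:9]#[CH:1]>>CC(C)[C:9]1=[CH:1][CH2:5][N:4]=[N:3]1`, joins a diazo compound to a terminal alkyne. In the diazo partner, C5 carries two hydrogens and is bonded to N4, which bears the formal positive charge, while the terminal N3 bears the formal negative charge. In the alkyne, C1 carries one hydrogen and C9 carries the isopropyl group. Two bonds form, C5-C1 and N3-C9, and a ring of five atoms closes. The second member starts from `C[CH:5]=[N+:4]=[N-:3]`, in which a methyl group replaces one hydrogen on C5. The alkyne stays as it was, and the group that is changed therefore sits directly on an atom that gains a bond.

The forecaster reasoned that the diazo compound would be the nucleophilic partner, its filled orbital donating into the empty orbital of the alkyne. A methyl group on C5 should raise the energy of that filled orbital, and it should make C5 a better donor toward C1. The forecaster expected a cost as well, with the methyl group approaching the hydrogen on C1 and the diazo unit bending further. The forecaster judged that this cost would be small with only a hydrogen on C1 and the isopropyl group remote on C9. It concluded that the electronic effect would outweigh this cost, that the methyl member would have the lower barrier, and that a definite gap would separate the two.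

The setting, unless another is named: electronic energy, ωB97M-V/def2-TZVP//B3LYP-D3(BJ)/def2-SVP, the gas phase, with a barrier measured from the separated molecules. On the direction of the effect, the blind forecast that the methyl member would have the lower barrier holds: the barrier in electronic energy above the separated molecules at ωB97M-V/def2-TZVP//B3LYP-D3(BJ)/def2-SVP in the gas phase for the methyl member, 14.5 kcal/mol, is lower than that for the hydrogen member, 16.9 kcal/mol. In the calculation, the barrier in electronic energy above the separated molecules at ωB97M-V/def2-TZVP//B3LYP-D3(BJ)/def2-SVP in the gas phase of the methyl member lies 2.4 kcal/mol below that of the hydrogen member. The blind forecast of 1.0 kcal/mol for the gap by which the methyl member would lie below the other, both barriers taken in electronic energy above the separated molecules at ωB97M-V/def2-TZVP//B3LYP-D3(BJ)/def2-SVP in the gas phase, came out 1.4 kcal/mol too small, which counts as a hit.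

At the methyl member's transition state, the methyl group stands on C5, one end of the new bond C5-C1. The other new bond, N3-C9, forms at the opposite end of the diazo unit. By bond order is meant the Wiberg bond order in the IAO basis, at B3LYP-D3(BJ)/def2-SVP. For C5-C1, then N3-C9, and for the evenness of the two, the two members are about the same in the mean share of their change in bond order that the two forming bonds have made, the share of its change in bond order that C5-C1 has made, the share of its change in bond order that N3-C9 has made and the synchronicity, all at the transition state. The transition state is early in both members.

The step ends at `CC(C)C1=CCN=N1` for the hydrogen member and at `CC(C)C1=C[C@H](C)N=N1` for the methyl member, each a ring of five atoms with a nitrogen-nitrogen double bond. For the overall step, the reaction energy in electronic energy between the separate, relaxed molecules of the two sides at ωB97M-V/def2-TZVP//B3LYP-D3(BJ)/def2-SVP in the gas phase for the methyl member, -59.7 kcal/mol, is lower than that for the hydrogen member, -57.9 kcal/mol. The reader who wishes to see how far the effect hangs on the method can set the opening comparison beside this one: the barrier in electronic energy above the separated molecules at B3LYP-D3(BJ)/def2-SVP in the gas phase for the hydrogen member, 13.4 kcal/mol, is higher than that for the methyl member, 11.3 kcal/mol.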